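On seeing `O=[C:9](O)[O:6][C:4](=O)[OH:3]`, the forecaster thought of a hydroxyl group that would have to swing from one carbonyl carbon to the other. The drawn structures fix the bookkeeping. O3 is the hydroxyl oxygen on C4, and O6 is the bridging oxygen between C4 and C9. In the products `O=[C:4]=[O:6]` and `O=[C:9](O)[OH:3]`, O3 sits on C9 and O6 stays with C4. The C9-O3 bond forms, C9-O6 breaks, C4-O3 breaks, and C4-O6 rises to a double bond. The four reacting atoms C4, O3, C9 and O6 close a ring of four atoms at the transition state.

The forecaster reasoned that such a small ring would force poor orbital overlap and awkward angles at both carbons. It reasoned that the remaining hydroxyl group and carbonyl oxygens would support the partly cationic carbons by donation, so that the barrier should stay short of extreme. The forecaster argued that a whole heavy atom would have to migrate, and it expected a barrier of the kind that goes with four-centre shifts of heavy atoms. The release of a very stable linear molecule was expected to make the step favourable in energy. In the forecaster's view this should leave the forming bond somewhat behind, while the breaking bonds would already be stretched. The forming C9-O3 contact was accordingly expected to be a little longer than the breaking C4-O3 bond. The forecaster pictured a roughly symmetric ring and judged that the transition state would be central.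

The geometry comes before any energy. The migrating oxygen starts from a C4-O3 distance of 1.33 Å at the reactant end of the path, and the optimised saddle point has a C4-O3 distance of 1.59 Å at the transition state. For this departing bond, the forecast of 1.85 Å for C4-O3 was 0.26 Å too long. On the receiving side of the ring the same oxygen stands at a C9-O3 distance of 1.76 Å, on its way to a C9-O3 distance of 1.36 Å at the product end of the path. The blind forecast of 1.95 Å for C9-O3 at the transition state was 0.19 Å too long. The bridging bond begins with a C9-O6 distance of 1.39 Å at the reactant end of the path, and C9-O6 at the transition state, 1.91 Å, is longer than C4-O3, 1.59 Å.

How far each bond has changed is a question of bond orders, for which a convention is needed: the bond orders are of Wiberg's kind, in the IAO basis and the charges are IAO charges, at B3LYP-D3(BJ)/def2-SVP. In these terms C9-O3 has covered 43% of the way to its product bond order at the transition state, and C4-O3 has covered 44% of the way to its product bond order. For the bridge, C9-O6 has covered 67% of the way to its product bond order. The bond that becomes part of carbon dioxide appears as C4-O6 with a bond order of 1.40. Over the ring as a whole, the three forming and breaking bonds have made 51% of their change in bond order on average, and the calculation assigns a synchronicity of 0.85 at the transition state. As to where the saddle point lies along the path, the blind forecast that the transition state would be central holds: this is a central transition state.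

The charges on the two oxygens of the ring can be followed in the same scheme. The bridging atom goes from O6 with a charge of -0.37 e at the reactant end of the path to O6 with a charge of -0.47 e at the transition state. The migrating atom goes from O3 with a charge of -0.45 e at the reactant end of the path to O3 with a charge of -0.47 e at the transition state.

The energies remain, and their convention is stated once: the level is ωB97M-V/def2-TZVP//B3LYP-D3(BJ)/def2-SVP in the gas phase and the energies are given in electronic energy, unless something else is named; a barrier is counted from the minimum at the reactant end of the path. Between the two ends of the path the computed profile has a -18.6 kcal/mol reaction energy in electronic energy between the minima at the two ends of the path at ωB97M-V/def2-TZVP//B3LYP-D3(BJ)/def2-SVP in the gas phase. The height of the saddle point was evaluated with three functionals on one geometry: the barrier in electronic energy above the minimum at the reactant end of the path in the gas phase, always with the saddle point and the minima on both sides as optimised at B3LYP-D3(BJ)/def2-SVP, comes to 41.2 kcal/mol at B3LYP-D3(BJ)/def2-SVP, 45.7 kcal/mol at M06-2X/def2-TZVP and 42.5 kcal/mol at ωB97M-V/def2-TZVP. Concerning that height, the blind forecast of 38.0 kcal/mol for the barrier in electronic energy above the minimum at the reactant end of the path at ωB97M-V/def2-TZVP//B3LYP-D3(BJ)/def2-SVP in the gas phase was 4.5 kcal/mol too low.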